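A forecaster had the structures and the bonds that change in front of it, and no number from any calculation. It could draw the atoms, but the height of a barrier and the length of a half-made bond stood nowhere in that drawing. The step in question is `C1N([c:6]2ccc[c:5]([cH:9]2)COc2cc3c([C@@H](CO3)CC(O)=O)cc2)CCCC1.[CH3:4]>>O(C[C:5]1[C@@H:9]([C:6](C=CC=1)N1CCCCC1)[CH3:4])c1ccc2[C@@H](COc2c1)CC(O)=O`. As drawn, the step is an attack of a small carbon radical on a carbon of a six-membered aromatic ring. C9 is the ring carbon between C5, which bears the methylene of the ether arm, and C6, which bears the piperidine nitrogen. One bond forms, C9-C4, and C4 is the methyl carbon.

What has to be known? Two things: how high the barrier stands, and how long C9-C4 is at the transition state.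

The forecaster reasoned that C9 would turn from a planar ring carbon into a tetrahedral one. It reasoned that the unpaired electron would then spread over C5, C6 and the ring carbon opposite C9. The forecaster argued that disturbing the intact ring would be the cost and that the new bond would offset it. The step should therefore give off energy and should keep a real barrier. The nitrogen lone pair at C6 should ease the barrier slightly. Only a part of that benefit should be felt at an early transition state. The forecaster expected little polar help from a methyl radical close to neutral. The small size of the radical should keep any penalty from the flanking groups small. Weak dispersion attraction to the large molecule should trim the barrier slightly too. The forecaster concluded on one figure for the barrier. The forecaster pictured an early transition state and expected C9-C4 to be long there.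

What has to be fixed before any energy can be trusted? Gas-phase electronic energy is meant, counted from the separate molecules. The neural network potential OrbMol v2 gave both geometries and energies.

How do the two sides of the step compare? Their balance is a -19.7 kcal/mol reaction energy, between the separate, relaxed molecules of the two sides. And how high is the climb between them? The computation finds a barrier of 6.2 kcal/mol. The blind forecast of 8.0 kcal/mol for the barrier lies 1.8 kcal/mol over the calculated value. The path was followed from a single starting conformer.

What about the ring around C9? The calculated geometry has C6-C9 measuring 1.40 Å at the reactant end of the path and C5-C9 at 1.39 Å at the reactant end. Alongside these stand C6-C9 at 1.43 Å in the transition structure and C5-C9 at 1.41 Å in the transition state. Then come C6-C9 at 1.51 Å at the product end of the path and C5-C9 at 1.50 Å in the path's last minimum.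

That leaves the new bond. Its computed length appears as C9-C4 at 1.55 Å at the product end of the path. The distance in question is C9-C4 at 2.21 Å at the saddle. The guess of 2.29 Å for C9-C4 is 0.08 Å longer than the calculated value. The potential approximates ωB97M-V in def2-TZVPD. To agree with DFT on similar steps, the energy of the separated reactants was raised by four tenths of a kcal/mol.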